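Let us take this case in the way the forecaster had to take it. What could the forecaster see? The two drawn structures, the list of bonds that change, and the question. What could it not see? Any number from the calculation.

Here is the step: `[H]/N=[C:8]1/[N:2](N)[CH:1]1[CH3:7]>>[H]/N=[C:8](/[CH:1]=[N:2]/N)[CH3:7]`. Look at the reactant, `[H]/N=[C:8]1/[N:2](N)[CH:1]1[CH3:7]`. C1, N2 and C8 make a ring of three atoms. C8 carries an imine nitrogen outside the ring, C1 carries the methyl carbon C7, and N2 carries an amino group. Now look at the product, `[H]/N=[C:8](/[CH:1]=[N:2]/N)[CH3:7]`. The ring is gone. Between the two pictures C8-N2 breaks, C7-C1 breaks and C7-C8 forms. The reacting atoms C1, N2, C7 and C8 make a ring of four atoms at the saddle point.

How did the forecaster reason toward a barrier? The forecaster reasoned that opening the small ring and gaining a conjugated chain would put the product well below the reactant. The forecaster thought that a methyl group should migrate reluctantly, because its carbon would have to hold on to two centres at once. It reasoned that the amino group and the imine nitrogen would take up part of the electronic demand, so it expected a barrier of middling height. The forecaster pictured the methyl carbon bridging between the two carbons and somewhat closer to its origin, and it expected C8-N2 to be well stretched. The forecaster judged that the transition state would be central.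

Now for the calculation, geometry to begin with. The saddle point shows C7-C1 at 1.80 Å and C8-N2 at 2.41 Å and C7-C8 at 2.17 Å at the transition state. How strongly is each pair of atoms bound there? A word on definitions: charges are IAO charges and bond orders are Wiberg bond orders in the IAO basis, at B3LYP-D3(BJ)/def2-SVP on the data set's geometries. The calculation gives a bond order of 0.57 for C7-C1 at the transition state, a bond order of 0.15 for C8-N2 and a bond order of 0.29 for C7-C8. The fourth bond of the list shows a bond order of 1.37 for C1-N2. On how much of its change each has made: C7-C1 has made 44% of its change in bond order, and C8-N2 has made 87% of its change in bond order. For the new bond, C7-C8 has made 28% of its change in bond order. On the ring bond and the old methyl bond: C8-N2 is further along than C7-C1 at the transition state. On the ring bond and the new methyl bond: C8-N2 is further along than C7-C8 at the transition state. Over all of them, the three forming and breaking bonds have made 53% of their change in bond order on average at the transition state.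

Where does the charge sit? The calculation gives C7 with a charge of -0.40 e and C8 with a charge of 0.31 e. Beside them stand N2 with a charge of -0.48 e and C1 with a charge of 0.01 e.

Now you need energies, and with them a convention: what follows is electronic energy at B3LYP-D3/TZVP in the gas phase wherever nothing else is named, with each barrier counted from the reactant as the data set optimised it on its own. The RGD1 data set reports no path followed from this saddle point at a DFT level; it assigned the saddle point to this reaction with a trained classifier; the energies, at B3LYP-D3/TZVP, are the set's own, and the bond orders and charges are ours, at B3LYP-D3(BJ)/def2-SVP on the set's geometries. The data set lists this step in the opposite direction: the side told here as the reactant is the one that it lists as the product, and the barrier told here is counted from the data set's own energies of the saddle point and of that side. How high is the climb? The calculation gives a barrier of 64.8 kcal/mol in electronic energy at B3LYP-D3/TZVP in the gas phase (above the reactant as the data set optimised it on its own). What lies on the other side? The calculation gives a -33.2 kcal/mol reaction energy in electronic energy at B3LYP-D3/TZVP in the gas phase (between the molecules of the two sides, each as the data set optimised it on its own). For the way back it gives a 98.0 kcal/mol reverse barrier in electronic energy at B3LYP-D3/TZVP in the gas phase (above the product as the data set optimised it on its own).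

That leaves the verdicts, item by item. On the barrier: the blind forecast of 34.0 kcal/mol for the barrier in electronic energy at B3LYP-D3/TZVP in the gas phase (above the reactant as the data set optimised it on its own) was 30.8 kcal/mol too low. On the breaking methyl bond: the blind forecast of 1.95 Å for C7-C1 at the transition state was 0.15 Å too long, which counts as a hit. On the forming methyl bond: the forecast of 2.10 Å for C7-C8 was 0.07 Å too short, which counts as a hit. On the position of the saddle point: the blind forecast that the transition state would be central holds: this is a central transition state.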